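`c1([C:4]([NH:3][c:2]2nc(-c3ccc(cc3)OC)c[n:1]2C)=[O:5])ccc(cc1)F`

Both sides of this step keep every bond: the imidazole ring with its methyl on N1, the methoxyphenyl ring on the carbon beside the unlabelled ring nitrogen, and the fluorophenyl ring on the carbonyl carbon C4. Here is the drawing: `c1([C:4]([NH:3][c:2]2nc(-c3ccc(cc3)OC)c[n:1]2C)=[O:5])ccc(cc1)F`. The bond that moves is C4-N3, which joins the carbonyl carbon to the amide nitrogen; that nitrogen also holds H3 and the imidazole carbon C2, which sits between N1 and the other ring nitrogen. What happens here is a turn about the carbon-nitrogen bond of an N-aryl amide. Before the turn C2 stands on the side of O5, and after the turn H3 does. The source of structures and energies is OrbMol v2 (a neural network potential).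

The forecaster read C4-N3 as an amide bond whose partial double character resisted the turn, with the extended arrangement before the turn and the imidazole pushed against the fluorophenyl ring after it. The lone pair on N3 was shared between the carbonyl and the electron-poor C2, and that competition pointed to a barrier below that of a simple alkyl amide. The aroyl ring also competed to donate into the carbonyl, and at the transition state the lone pair could still feed C2, which softened the cost further. Against that, the ring nitrogen lay near H3 before the turn in a weak electrostatic contact, and part of that was lost on turning. After the turn the forecaster pictured the ring systems facing each other, forced to twist out of conjugation, with a favourable dipole alignment gone and nothing in the gas phase to compensate. At the saddle point the forecaster saw C4-N3 losing its double character as N3 pyramidalised, stretching toward a single bond between a trigonal carbon and nitrogen.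

Here is what the calculation found. The measure is gas-phase electronic energy, from the first minimum. The turn takes a climb of 15.4 kcal/mol to the saddle point and leaves 12.5 kcal/mol for the reverse step. The path was traced from one initial conformer. For the barrier the forecast came to 14.0 kcal/mol, 1.4 kcal/mol too low. The second minimum sits 2.9 kcal/mol above the first. The guess for end minus start, 5.0 kcal/mol, ended up 2.1 kcal/mol too high.

Now the geometry, atom by atom. C4-N3 passes from 1.38 Å through 1.46 Å at the saddle to 1.39 Å. For the axis at the saddle point the guess stood at 1.44 Å, 0.02 Å too short. Before the turn C4-O5 is 1.21 Å, at the saddle point 1.20 Å, after the turn 1.21 Å. The sum of the three bond angles at N3 is 354° before the turn, about 340° at the saddle point and 351° after the turn. The torsions track the amide, each read from O5. At the saddle point the torsion angle O5-C4-N3-C2 comes to -56°; it is about -10° before the turn and about -150° after the turn. At the saddle point the torsion O5-C4-N3-H3 comes to 74°; it is about -160° before the turn and about -5° after the turn. At the transition state C2 and H3 straddle the carbonyl plane and lean toward O5. Just one of the two paths over the top was calculated. Look next at the link from N3 into the imidazole ring. C2-N3 turns as well on the way. At the transition state the departure from flat about C2-N3 comes to about 45°; it is about 60° before the turn and about 45° after the turn. A note on provenance to finish. The potential imitates ωB97M-V with def2-TZVPD.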